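Start with the dipole of the hydrogen member, `C[N+:2](=[CH2:7])[CH2-:1]`. N2 sits in the middle with a positive charge and a methyl group of its own. C1 is a methylene end with the negative charge, and C7 is joined to N2 by a double bond. In the alkene, `COC[CH:5]=[CH2:8]`, C5 carries the methoxymethyl group and C8 is a methylene end.

What has to happen? Here it is as drawn for the methyl member: `C/[N+:2]([CH2-:1])=[CH:7]\C.COC[CH:5]=[CH2:8]>>COC[C@H:5]1[CH2:1][N:2](C)[C@@H:7](C)[CH2:8]1`. Two bonds form, C7-C8 and C1-C5, and a five-membered ring closes. C8-C5 drops to a single bond, and so does N2-C7.

What differs between the members? Only the group on C7, as you can see in the four dipoles: `[CH2:7]=[N+:2]([CH2-:1])C` has hydrogen, `[CH2-:1]/[N+:2](C)=[CH:7]/C` has methyl, `C=C/[CH:7]=[N+:2](/[CH2-:1])C` has vinyl and `[CH2-:1]/[N+:2](C)=[CH:7]/C(C)=O` has acetyl. That group stands directly on a carbon that receives a new bond. C1 stays a methylene end throughout, and the alkene stays the same. Sort them as drawn: hydrogen and methyl bring no double bond to C7, while vinyl and acetyl each attach one, carbon to carbon in vinyl and carbon to oxygen in acetyl.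

What would you expect from the structures alone? The forecaster reasoned that the barrier would depend on how strongly the group on C7 would stabilise the ylide. It thought that the hydrogen member would be the least stabilised and would react most readily. A methyl group should get in the way a little at the new bond and should leave the charge of the ylide undelocalised, so its barrier should sit just above hydrogen. A vinyl group should spread the electron density of the ylide over its double bond, and that should make the ylide less eager to react with a neutral alkene. The forecaster judged the acetyl group to be the strongest stabiliser of all, and it reasoned that the carbonyl would have to be deconjugated as the new bond formed. The forecaster expected that the barriers would rise in the order hydrogen, methyl, vinyl, acetyl.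

Here is the footing for the energies: what follows is electronic energy at ωB97M-V/def2-TZVP on geometries from B3LYP-D3(BJ)/def2-SVP in the gas phase, with each barrier counted from the separated molecules, wherever nothing else is named. The blind forecast that the barriers would rise in the order the hydrogen member, the methyl member, the vinyl member and the acetyl member does not hold: in rising order of the barrier in electronic energy above the separated molecules at ωB97M-V/def2-TZVP//B3LYP-D3(BJ)/def2-SVP in the gas phase: the methyl member, -3.9 kcal/mol; the hydrogen member, -1.5 kcal/mol; the vinyl member, -0.4 kcal/mol; the acetyl member, 3.3 kcal/mol. You are dealing with a range of 7.2 kcal/mol between the lowest and the highest value of the barrier in electronic energy above the separated molecules at ωB97M-V/def2-TZVP//B3LYP-D3(BJ)/def2-SVP in the gas phase in the series.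

Take the reaction energy next: in rising order of the reaction energy in electronic energy between the separate, relaxed molecules of the two sides at ωB97M-V/def2-TZVP//B3LYP-D3(BJ)/def2-SVP in the gas phase: the methyl member, -79.8 kcal/mol; the hydrogen member, -75.9 kcal/mol; the vinyl member, -71.6 kcal/mol; the acetyl member, -61.7 kcal/mol. Does the reaction energy go along with the barrier here?

Among the four members, the reaction energy between the separate, relaxed molecules of the two sides rises with the barrier in electronic energy above the separated molecules at ωB97M-V/def2-TZVP//B3LYP-D3(BJ)/def2-SVP in the gas phase.

Now turn to the distances at the transition state. Begin with C1-C5, the bond to the carbon bearing the methoxymethyl group. In rising order of the length of C1-C5 at the transition state: the acetyl member, 2.26 Å; the vinyl member, 2.38 Å; the hydrogen member, 2.51 Å; the methyl member, 2.57 Å. And the C1-C5 distance, does it go with the barrier?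

Among the four members, the C1-C5 distance at the transition state shrinks as the barrier in electronic energy above the separated molecules at ωB97M-V/def2-TZVP//B3LYP-D3(BJ)/def2-SVP in the gas phase rises.

Now for C7-C8, the bond at the carbon that bears the varied group. Here you find a C7-C8 distance of 2.53 Å at the transition state of the methyl member and a C7-C8 distance of 2.49 Å at the transition state of the hydrogen member. Then come a C7-C8 distance of 2.47 Å at the transition state of the vinyl member and a C7-C8 distance of 2.45 Å at the transition state of the acetyl member. What about the C7-C8 distance and the barrier?

Among the four members, in every pair that differs in both, the lower barrier in electronic energy above the separated molecules at ωB97M-V/def2-TZVP//B3LYP-D3(BJ)/def2-SVP in the gas phase goes with the longer C7-C8 distance at the transition state; in two further pairs the barrier differs though that distance does not.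

Now the bond orders: bond orders are Wiberg bond orders in the IAO basis, at B3LYP-D3(BJ)/def2-SVP. The transition state is early in all four members. Take the hydrogen member: C7-C8 has made 22% of its change in bond order at the transition state of the hydrogen member, and C1-C5 has made 21% of its change in bond order. At the transition state of the hydrogen member, C7-C8 and C1-C5 are about equally far along. What of the two members with a carbon group that stand beside it? C1-C5 and C7-C8 are about equally far along at the transition state of the methyl member, and C1-C5 and C7-C8 are about equally far along at the transition state of the vinyl member. Finally, turn to the acetyl member. C7-C8 has made 26% of its change in bond order at the transition state of the acetyl member, and C1-C5 has made 34% of its change in bond order.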